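The ring of atoms in which the bonds change is read off the reaction as drawn: `C=CC[N+:4](=[CH2:8])[O-:1].C1C[CH:9]=[CH:3]O1>>C=CC[N:4]1[CH2:8][C@H:3]2OCC[C@H:9]2[O:1]1`. On the left stand two separate molecules. In `C=CC[N+:4](=[CH2:8])[O-:1]`, N4 carries the formal positive charge and O1 the formal negative charge, and C8 is joined to N4 by a double bond. A three-carbon chain with its own terminal double bond also hangs on N4, and the drawing leaves that chain unchanged. In `[CH:9]1=[CH:3]OCC1`, a ring of five atoms as drawn, C3 and C9 are the two ends of the ring's double bond, and C3 is the carbon bonded to the ring oxygen. Two bonds form: C8-C3 and O1-C9. C8-N4 drops to a single bond, and so does C3-C9. At the saddle point the reacting atoms O1, N4, C8, C3 and C9 form a ring of five atoms, and the transition state has the exo shape. As drawn, from left to right, this step is a 1,3-dipolar cycloaddition of a nitrone to an alkene.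

The saddle point and the minima on both sides were optimised at B3LYP-D3(BJ)/def2-SVP, and every other level named below is a single point on those geometries. How high is the barrier to closing this ring? What does each change of level do to that barrier? And what value does the reaction energy take at each level? Every energy below stands in the setting, unless another is named: electronic energy, B3LYP-D3(BJ)/def2-SVP, the gas phase, with a barrier measured from the separated molecules.

The shifts come ahead of the barriers, and the two levels that share one functional and differ in basis set open the series. Set against B3LYP-D3(BJ)/def2-SVP, M06-2X/6-31G(d)//B3LYP-D3(BJ)/def2-SVP raises the barrier, counted from the separated molecules, by 1.6 kcal/mol; both barriers are in electronic energy in the gas phase. For the second of this pair, set against B3LYP-D3(BJ)/def2-SVP, M06-2X/def2-TZVP//B3LYP-D3(BJ)/def2-SVP raises the barrier, counted from the separated molecules, by 6.2 kcal/mol; both barriers are in electronic energy in the gas phase. Two other functionals remain, each with its own basis set. Set against B3LYP-D3(BJ)/def2-SVP, ωB97M-V/def2-TZVP//B3LYP-D3(BJ)/def2-SVP raises the barrier, counted from the separated molecules, by 5.4 kcal/mol; both barriers are in electronic energy in the gas phase. For the remaining level, set against B3LYP-D3(BJ)/def2-SVP, ωB97X-D/6-311+G(d,p)//B3LYP-D3(BJ)/def2-SVP raises the barrier, counted from the separated molecules, by 5.4 kcal/mol; both barriers are in electronic energy in the gas phase.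

Now the barriers themselves, in the same order of levels. In the calculation, level after level on the same structures (the saddle point and the minima on both sides, from B3LYP-D3(BJ)/def2-SVP), the barrier in electronic energy above the separated molecules in the gas phase reads 8.2 kcal/mol at B3LYP-D3(BJ)/def2-SVP, 9.8 kcal/mol at M06-2X/6-31G(d), 14.4 kcal/mol at M06-2X/def2-TZVP, 13.6 kcal/mol at ωB97M-V/def2-TZVP and 13.6 kcal/mol at ωB97X-D/6-311+G(d,p).

The two sides of the step also differ in energy, and this difference takes its own value at each level, again in the same order. The geometry's own level gives the step a -35.0 kcal/mol reaction energy between the separate, relaxed molecules of the two sides, in electronic energy at B3LYP-D3(BJ)/def2-SVP in the gas phase. The first single point assigns it a -44.5 kcal/mol reaction energy between the separate, relaxed molecules of the two sides, in electronic energy at M06-2X/6-31G(d)//B3LYP-D3(BJ)/def2-SVP in the gas phase. The second comes to a -36.6 kcal/mol reaction energy between the separate, relaxed molecules of the two sides, in electronic energy at M06-2X/def2-TZVP//B3LYP-D3(BJ)/def2-SVP in the gas phase. The third gives a -38.0 kcal/mol reaction energy between the separate, relaxed molecules of the two sides, in electronic energy at ωB97M-V/def2-TZVP//B3LYP-D3(BJ)/def2-SVP in the gas phase. The series closes with a -36.0 kcal/mol reaction energy between the separate, relaxed molecules of the two sides, in electronic energy at ωB97X-D/6-311+G(d,p)//B3LYP-D3(BJ)/def2-SVP in the gas phase.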